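The imine `[H]/[N:6]=C/CN` carries a hydrogen, H6, on its nitrogen N6, and N6 is doubly bonded to a carbon that bears an aminomethyl group. The other partner is dinitrogen, `[N:3]#[N:8]`, whose two atoms N3 and N8 carry nothing else. In the product `[H]/[N:8]=[N:3]\[N:6]=C/CN` the three nitrogens N6, N3 and N8 make a chain, and H6 sits at its outer end on N8. Reading the labelled reaction `NC/C=[N:6]/[H].[N:3]#[N:8]>>NC/C=[N:6]\[N:3]=[N:8]/[H]`, two bonds form and one breaks. N3-N6 is a new bond, N8-H6 is a new bond, and N6-H6 is lost. The triple bond of dinitrogen is drawn as a double bond in the product. The reacting atoms N6, H6, N8 and N3 make a ring of four atoms at the transition state.

From the structures alone a forecaster expected a demanding step. The forecaster reasoned that dinitrogen has a short, strong triple bond and offers the lone pair of N6 no empty orbital within easy reach. It reasoned that the new nitrogen-nitrogen bond would repay little of what the triple bond gives up, so the barrier should be very high. The forecaster thought the aminomethyl group too remote to matter. The reaction as a whole was expected to cost energy, so the transition state should come late. On the sequence, the forecaster argued that N6 would have to push electron density onto N8 before N8 could take up H6. It therefore expected N3-N6 to change before N8-H6, and it expected a path in two stages with the hydrogen transfer as the second.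

Two conventions are needed for following the path: energies are given in electronic energy at B3LYP-D3(BJ)/def2-SVP in the gas phase, unless something else is named, and a barrier is counted from the complex of the two partners, and bond orders are Wiberg bond orders in the IAO basis and charges are IAO charges. The place to look at is the top of the profile, where all three forming or breaking bonds of the four-membered ring can be inspected side by side: at 39% of the stretch of the path in which the bonds change the electronic energy at B3LYP-D3(BJ)/def2-SVP in the gas phase is 83.7 kcal/mol above the complex of the two partners, with N8-H6 at 1.15 Å (bond order 0.63), N3-N6 at 2.02 Å (0.56), N6-H6 at 1.66 Å (0.27). This point is the saddle point itself, and the climb to it is a barrier in electronic energy above the complex of the two partners at B3LYP-D3(BJ)/def2-SVP in the gas phase that comes to 83.7 kcal/mol. A single-point energy on the same geometry gives a barrier in electronic energy above the complex of the two partners at ωB97M-V/def2-TZVP//B3LYP-D3(BJ)/def2-SVP in the gas phase that comes to 95.2 kcal/mol. On the height, the blind forecast of 70.0 kcal/mol for the barrier in electronic energy above the complex of the two partners at B3LYP-D3(BJ)/def2-SVP in the gas phase was 13.7 kcal/mol too low.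

Where does this saddle point stand with respect to the bond changes? The blind forecast that the transition state would be late holds: judged by how far the bond changes have come, the transition state is late.

The hydrogen is the next thing to watch, since it belongs to two of the changing bonds. For these two bonds the calculation finds that along the path N6-H6 and N8-H6 change together. How the nitrogen-nitrogen bond relates to the hydrogen transfer is the remaining question of sequence: the blind forecast that N3-N6 would change before N8-H6 along the path has the numbers leaning against it: at the saddle point they put N8-H6 ahead, though not by enough on every measure for a firm call. As to the form of the profile, the forecast that the path would run in two stages does not hold: the path has a single stage.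

What is left is the product end of the stretch, where the interest lies in the distance between N3 and N6 and in the separation of H6 from its former partner: at 96% of the stretch of the path in which the bonds change the electronic energy at B3LYP-D3(BJ)/def2-SVP in the gas phase is 68.0 kcal/mol above the complex of the two partners, with N8-H6 at 1.05 Å (bond order 0.84), N3-N6 at 1.60 Å (0.90), N6-H6 at 2.06 Å (0.06).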